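`[H]/N=[C:7](/[N:8](N)[CH:2]=C)[NH:6]C`

You start from one carbon, C7, carrying three nitrogens, with a vinyl group on one of them, N8: `[H]/N=[C:7](/[N:8](N)[CH:2]=C)[NH:6]C>>C=[CH:2][NH:6]C.N=[C:7]=[N:8]N`. The steps classed with this one are steps that start from one molecule, taken from a public data set and computed anew; they share one pattern of bonds with it: a carbon-nitrogen bond forms, two carbon-nitrogen bonds break and a carbon-nitrogen single bond becomes a double bond. The sorting looks at the changing bonds and at which of them share an atom, at nothing beyond in the molecule; the members hold up to 10 non-hydrogen atoms. What sits on each reacting atom? C7 is joined by single bonds to N6 and N8, and by a double bond to a third nitrogen that bears one hydrogen. N8 has three single bonds, to C7, to C2 and to an amino group, and it holds no hydrogen. N6 bears a methyl group and one hydrogen. C2 carries one hydrogen and a double bond to a methylene end. No atom in the drawing has a formal charge. Which bonds change? N8-C2 breaks and N6-C2 forms; N6-C7 breaks, and N8-C7 rises to a double bond. What do the reacting atoms make at the saddle point? N6, C7, N8 and C2 form a ring of four atoms. And what comes out? One molecule gives two. In `C=[CH:2][NH:6]C`, N6 bears the vinyl group beside its methyl group and its hydrogen. In `N=[C:7]=[N:8]N`, C7 has two double bonds, one to N8 and one to the third nitrogen. Counted from the minimum at the reactant end of the path: electronic energies, gas phase, geometries from B3LYP-D3(BJ)/def2-SVP throughout. 72.6 kcal/mol at B3LYP/def2-SVP, 72.5 kcal/mol at B3LYP-D3(BJ)/def2-SVP: this step's barrier moves by -0.1 kcal/mol between the two. The class's own record, 162 steps computed alike: a median move of -0.7 kcal/mol, eight of ten from -1.6 kcal/mol to +0.2 kcal/mol: this step lies inside that span. A median move of -0.7 kcal/mol is less than the scatter around it: the allowance counts for more than the median; what carries over to a next step computed alike is the barrier at B3LYP/def2-SVP plus the class's median, with an allowance of 0.9 kcal/mol, as an estimate of the barrier at B3LYP-D3(BJ)/def2-SVP: eight of ten or more of the counted steps lay inside. Two distances for this step: 0.1 kcal/mol between its barriers at B3LYP/def2-SVP and at B3LYP-D3(BJ)/def2-SVP as they stand, 0.6 kcal/mol once the median is added (71.9 kcal/mol): the latter is within the allowance; on this step the median added makes the miss larger, not smaller. This step is itself among the 162 steps counted.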